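Two partners meet in this case, and their substituents can be read off the structures directly. The azide `COC(=O)C[N:5]=[N+:8]=[N-:7]` ends in a chain of three nitrogens: N5 is bonded to a methylene carbon, and that carbon to the carbonyl carbon of a methyl ester group, while N8 in the middle carries the formal positive charge and N7 at the terminus the formal negative charge. The isothiocyanate `c1ccc([N:2]=[C:1]=[S:3])cc1` has C1 at the centre of its group, double-bonded to S3 on one side and to N2 on the other, and N2 carries a phenyl ring. The step as drawn is `COC(=O)C[N:5]=[N+:8]=[N-:7].c1ccc([N:2]=[C:1]=[S:3])cc1>>COC(=O)C[n:5]1[n:8][n:7]/[c:1](=[N:2]\c2ccccc2)[s:3]1`. As drawn, from left to right, this step is a 1,3-dipolar cycloaddition of an organic azide to an isothiocyanate. This way round at the carbon-sulfur double bond is one of several ways in which these two partners could add: at either double bond of the isothiocyanate group, and either way round at each; calculation alone does not settle which way such partners take in an experiment.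

The drawn product holds a five-membered ring of three nitrogens, one carbon and one sulfur. The methylene carbon with its ester group stays on N5, and outside the ring C1 is drawn with a double bond to N2, which still carries the phenyl ring. Two bonds form: N5-S3 joins the inner azide nitrogen to sulfur, and N7-C1 joins the terminal nitrogen to the central carbon of the isothiocyanate. In the ring, N8 stands between N5 and N7.

Two conventions apply to everything that comes next. The level is B3LYP-D3(BJ)/def2-SVP in the gas phase, the energies are given in electronic energy and a barrier is counted from the complex of the two partners, unless something else is named. By bond order is meant the Wiberg bond order in the IAO basis, by charge the IAO charge.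

Along the path, the pairs to watch are N5 with S3 and N7 with C1. At 4% of the stretch of the path in which the bonds change, the electronic energy at B3LYP-D3(BJ)/def2-SVP in the gas phase is 23.2 kcal/mol above the complex of the two partners, with N5-S3 at 2.63 Å (bond order 0.05), N7-C1 at 2.37 Å (0.08).

Where does the transition state lie? The transition state lies at 41% of the stretch of the path in which the bonds change.

How high does it stand? The calculation finds a barrier that comes to 39.5 kcal/mol above the complex of the two partners, in electronic energy at B3LYP-D3(BJ)/def2-SVP in the gas phase. Beside it stands a barrier that comes to 42.3 kcal/mol above the complex of the two partners, in electronic energy at ωB97M-V/def2-TZVP//B3LYP-D3(BJ)/def2-SVP in the gas phase.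

How far has the change in the forming bonds gone at that point? The two forming bonds have made 42% of their change in bond order at the transition state, on average: by that measure (under 40% early, over 60% late) it is central; where it lies on the way, in per cent of the stretch, is another measure. As for the course of the step, the path runs in one stage.

Toward the close of the stretch, the labels to read are again N5-S3 and N7-C1. At 96% of the stretch of the path in which the bonds change, the electronic energy at B3LYP-D3(BJ)/def2-SVP in the gas phase is 17.4 kcal/mol above the complex of the two partners, with N5-S3 at 1.87 Å (bond order 0.86), N7-C1 at 1.43 Å (1.07). The point at 96% of that stretch is not the path's end: its energy stands 9.2 kcal/mol above the minimum at the product end of the path. For the whole step, the calculation gives a reaction energy that comes to 8.2 kcal/mol between the minima at the two ends of the path, in electronic energy at B3LYP-D3(BJ)/def2-SVP in the gas phase.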